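Student: If a paper quotes a barrier for this addition, how far does that number move when the level of theory is changed?

Tutor: Let us begin with the structures. The one partner, `CC=[C:6]=[O:1]`, is a ketene: C6 is doubly bonded to O1 on one side and to a carbon bearing a methyl group on the other. The second partner, `O=[C:8]=[CH:5][OH:3]`, is a ketene too, but its C5, next to the cumulated C8, carries a hydroxyl group, O3 with H3 on it. In the product `C/C=[C:6](/[OH:1])[C:8](=O)[CH:5]=[O:3]` the two ketene carbons are joined and the hydrogen has changed its oxygen. Reading the bonds off: C8-C6 forms, O1-H3 forms, and O3-H3 breaks. Around them, C8-C5 drops to a single bond, C5-O3 rises to a double bond, and C6-O1 drops to a single bond. At the saddle point the reacting atoms form a ring of six atoms: C6, O1, H3, O3, C5 and C8.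

Now to your question, which needs a convention before any energy. For what comes next, unless something else is named, an energy here is an electronic energy at B3LYP-D3(BJ)/def2-SVP in the gas phase, and a barrier is counted from the separated molecules. The saddle point and the minima on both sides were optimised at that level, and every other level is a single point on those geometries. How high is the barrier at the geometry's own level? The optimised structures yield an 11.0 kcal/mol barrier in electronic energy above the separated molecules at B3LYP-D3(BJ)/def2-SVP in the gas phase.

What does the same functional and basis set give once the dispersion term is left out? The answer is a 16.4 kcal/mol barrier in electronic energy above the separated molecules at B3LYP/def2-SVP//B3LYP-D3(BJ)/def2-SVP in the gas phase. As a difference, set against B3LYP-D3(BJ)/def2-SVP, B3LYP/def2-SVP//B3LYP-D3(BJ)/def2-SVP raises the barrier, counted from the separated molecules, by 5.5 kcal/mol, both in electronic energy in the gas phase.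

Next come the two levels with the other basis set. What does each make of this saddle point? One single-point calculation finds a 20.0 kcal/mol barrier in electronic energy above the separated molecules at M06-2X/def2-TZVP//B3LYP-D3(BJ)/def2-SVP in the gas phase. Here, set against B3LYP-D3(BJ)/def2-SVP, M06-2X/def2-TZVP//B3LYP-D3(BJ)/def2-SVP raises the barrier, counted from the separated molecules, by 9.0 kcal/mol, both in electronic energy in the gas phase. The remaining level arrives at a 20.1 kcal/mol barrier in electronic energy above the separated molecules at ωB97M-V/def2-TZVP//B3LYP-D3(BJ)/def2-SVP in the gas phase. For this one, set against B3LYP-D3(BJ)/def2-SVP, ωB97M-V/def2-TZVP//B3LYP-D3(BJ)/def2-SVP raises the barrier, counted from the separated molecules, by 9.1 kcal/mol, both in electronic energy in the gas phase.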